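Question: how high is the barrier of the cycloaddition `C/[CH:7]=[CH:8]/[CH:2]=[CH:5]/C#N.C[CH:6]=[O:1]>>C[C@@H:7]1[CH:8]=[CH:2][C@H:5](C#N)[C@@H:6](C)[O:1]1`, and how far does its value differ among the levels applied to the optimised structures?

Answer. The bonds change within a ring of six reacting atoms at the saddle point: O1, C6, C5, C2, C8 and C7. Four of them come from the diene `C/[CH:7]=[CH:8]/[CH:2]=[CH:5]/C#N`, whose chain runs C7, C8, C2, C5, with a methyl group on C7 and the cyano group on C5. The other two are the carbonyl carbon C6 and the carbonyl oxygen O1 of `C[CH:6]=[O:1]`. Reading reactants against the product `C[C@@H:7]1[CH:8]=[CH:2][C@H:5](C#N)[C@@H:6](C)[O:1]1`, C5-C6 forms and C7-O1 forms, so two bonds form and none breaks. Inside the diene, C5-C2 drops to a single bond, C8-C7 drops to a single bond, and C2-C8 rises to a double bond. In the aldehyde, C6-O1 drops to a single bond. The product as drawn is a six-membered heterocycle with one oxygen and one remaining double bond. The saddle point located for this approach is the exo one.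

The structures say which bonds change, but nothing about the cost. How high is the saddle point above the two separated molecules? What is released on going to the product? By how much does the barrier differ when other levels are applied as single points on the same set of optimised geometries?

A convention comes before any energy: the level is B3LYP-D3(BJ)/def2-SVP in the gas phase and the energies are given in electronic energy, unless something else is named; a barrier is counted from the separated molecules.

With all levels set side by side, the barrier in electronic energy above the separated molecules in the gas phase, always with the saddle point and the minima on both sides as optimised at B3LYP-D3(BJ)/def2-SVP, comes to 19.8 kcal/mol at B3LYP-D3(BJ)/def2-SVP, 28.0 kcal/mol at B3LYP/6-31G(d), 22.7 kcal/mol at M06-2X/6-311+G(d,p), 20.5 kcal/mol at PBE0-D3(BJ)/def2-TZVP and 25.1 kcal/mol at ωB97X-D/6-311+G(d,p).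

The reaction energies are a separate matter. The geometry's own level yields a -20.6 kcal/mol reaction energy in electronic energy between the separate, relaxed molecules of the two sides at B3LYP-D3(BJ)/def2-SVP in the gas phase. The single points, in the order of the barriers, give a -12.8 kcal/mol reaction energy in electronic energy between the separate, relaxed molecules of the two sides at B3LYP/6-31G(d)//B3LYP-D3(BJ)/def2-SVP in the gas phase. Next comes a -25.1 kcal/mol reaction energy in electronic energy between the separate, relaxed molecules of the two sides at M06-2X/6-311+G(d,p)//B3LYP-D3(BJ)/def2-SVP in the gas phase. Then there is a -24.1 kcal/mol reaction energy in electronic energy between the separate, relaxed molecules of the two sides at PBE0-D3(BJ)/def2-TZVP//B3LYP-D3(BJ)/def2-SVP in the gas phase. The list closes with a -22.5 kcal/mol reaction energy in electronic energy between the separate, relaxed molecules of the two sides at ωB97X-D/6-311+G(d,p)//B3LYP-D3(BJ)/def2-SVP in the gas phase.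

What remains is the shift of the barrier against the geometry's own level, taken in that same order. To begin, going from B3LYP-D3(BJ)/def2-SVP to B3LYP/6-31G(d)//B3LYP-D3(BJ)/def2-SVP, in electronic energy in the gas phase, raises the barrier, counted from the separated molecules, by 8.2 kcal/mol. Likewise, going from B3LYP-D3(BJ)/def2-SVP to M06-2X/6-311+G(d,p)//B3LYP-D3(BJ)/def2-SVP, in electronic energy in the gas phase, raises the barrier, counted from the separated molecules, by 2.9 kcal/mol. In turn, going from B3LYP-D3(BJ)/def2-SVP to PBE0-D3(BJ)/def2-TZVP//B3LYP-D3(BJ)/def2-SVP, in electronic energy in the gas phase, moves the barrier, counted from the separated molecules, by 0.8 kcal/mol, which counts as about the same. Finally, going from B3LYP-D3(BJ)/def2-SVP to ωB97X-D/6-311+G(d,p)//B3LYP-D3(BJ)/def2-SVP, in electronic energy in the gas phase, raises the barrier, counted from the separated molecules, by 5.3 kcal/mol.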